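We start from the bonds that change, read off the drawing: `C=[CH:6][O:2]C.CC[N:8]=[O:5]>>C=[CH:6][O:5][N:8](CC)[O:2]C`. On the left stand a methyl vinyl ether and a nitrosoethane; on the right stands one molecule in which the nitrogen carries the ethyl group, a methoxy group and a vinyloxy group. Two bonds form, N8-O2 and O5-C6, and one bond breaks, C6-O2. The reacting atoms form a ring of four atoms at the transition state. For the names we use at the board, partner A is `CC[N:8]=[O:5]`, which bears O5 and N8, and partner B is `C=[CH:6][O:2]C`, which bears O2 and C6. In the calculation, where the path begins, the two partners lie side by side in one complex.

Bond by bond, the Wiberg order (IAO basis, at B3LYP-D3(BJ)/def2-SVP) at the reactant end of the path, then at the transition state, then at the product end: N8-O2 0.00, 0.66, 0.98; O5-C6 0.00, 0.49, 1.04; C6-O2 1.08, 0.58, 0.01; N8-O5 1.92, 1.19, 0.93.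

The synchronicity at the transition state is 0.88: it is counted only over the bonds that form or break (N8-O2, O5-C6 and C6-O2), not over those that only change their order, and 1 would mean that all of them have gone through the same share of their change in bond order.

C6-O2 is the bond between the vinyl carbon and the methoxy oxygen of the ether. The transition state has a single imaginary frequency of 836i cm-1; of the stretching of the three forming and breaking bonds in that mode C6-O2 makes up the largest share, 39%.

In e, and once more in the order reactant end of the path, transition state, product end, the labelled atoms bear these IAO charges, at B3LYP-D3(BJ)/def2-SVP: N8 0.08, 0.08, 0.07; O5 -0.24, -0.41, -0.27; C6 0.07, 0.12, 0.05; O2 -0.32, -0.23, -0.31.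

O5 is the nitroso oxygen, drawn with a double bond to N8 on the left and sitting between N8 and the vinyl carbon C6 on the right. For this oxygen we read that of the three places it is at the transition state that O5 is most negative: by 0.17 e against the reactant end of the path, by 0.14 e against the product end. The ether, with its methoxy group and its vinyl group, is one whole molecule on the left of the drawing, and the computed charges of all its atoms show that partner B as a whole bears a net charge of +0.18 e at the transition state: it has given up that much negative charge to the other partner.

Added up over the changing bonds that end at one atom, the Wiberg orders at the reactant end of the path, at the transition state and at the product end come to: O5 (O5-C6 and N8-O5): 1.92, 1.68, 1.97, lowest at the transition state.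

Where a labelled atom with two or more changing bonds is more negative at the transition state than at either end of the path, the sum of these bonds' orders is lowest at the transition state, by 0.10 or more against both ends, in 95 of every 100 such atoms in the steps computed for this set as this one was, neither lowest nor highest by that much in 5, and highest in 0; O5 belongs to the 95 with the lowest sum at the transition state.

For the four-atom ring of N8, O5, C6 and O2 we write down, as the computed price, a 72.1 kcal/mol barrier in electronic energy above the separated molecules at ωB97M-V/def2-TZVP//B3LYP-D3(BJ)/def2-SVP in the gas phase.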